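The bonds to be made and broken stand in the labelled reaction `C/[N:3]=[C:5](\C)[C:8](=O)[O:2]N>>C[N:3]1[C:8](=O)[C:5]1(C)[O:2]N`. C8-N3 and C5-O2 form, C8-O2 breaks, and C5-N3 drops to a single bond. Read from the drawing, the reactant is an open chain: N3 carries a methyl group and is double-bonded to C5, C5 carries a second methyl group and C8, and C8 carries the carbonyl oxygen and O2, which in turn bears an amino group. In the product, N3, C5 and C8 close a ring of three atoms. C8 keeps its carbonyl oxygen, and O2, with its amino group, is now bonded to C5. O2 thus passes from one carbon to the next, and N3 takes on C8 as a third neighbour.

The saddle point of this step and the minima on both sides were optimised at B3LYP-D3(BJ)/def2-SVP in the gas phase. At the saddle point the reacting atoms form a ring of four atoms. Every other level named here is a single point on those structures. How high is the saddle point above the reactant at each level? What reaction energy does each level assign to the step? By how much does the barrier differ from its value at the geometry's own level, and what part does the dispersion term play in that value?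

Unless something else is named, an energy here is an electronic energy at B3LYP-D3(BJ)/def2-SVP in the gas phase, and a barrier is counted from the minimum at the reactant end of the path. The step has a barrier in electronic energy above the minimum at the reactant end of the path at B3LYP-D3(BJ)/def2-SVP in the gas phase that comes to 74.1 kcal/mol. With the dispersion term left out, the calculation has a barrier in electronic energy above the minimum at the reactant end of the path at B3LYP/def2-SVP//B3LYP-D3(BJ)/def2-SVP in the gas phase that comes to 74.4 kcal/mol. A change of functional and of basis set brings a barrier in electronic energy above the minimum at the reactant end of the path at M06-2X/def2-TZVP//B3LYP-D3(BJ)/def2-SVP in the gas phase that comes to 78.2 kcal/mol.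

Now the reaction energies, in the same order of levels. Between reactant and product lies a reaction energy of 28.3 kcal/mol in electronic energy between the minima at the two ends of the path at B3LYP-D3(BJ)/def2-SVP in the gas phase. The dispersion term left out, there stands a reaction energy of 28.2 kcal/mol in electronic energy between the minima at the two ends of the path at B3LYP/def2-SVP//B3LYP-D3(BJ)/def2-SVP in the gas phase. The change of functional and of basis set brings a reaction energy of 26.7 kcal/mol in electronic energy between the minima at the two ends of the path at M06-2X/def2-TZVP//B3LYP-D3(BJ)/def2-SVP in the gas phase.

The shifts of the barrier are counted from the geometry's own level. At B3LYP-D3(BJ)/def2-SVP, in electronic energy, the D3(BJ) dispersion term moves the barrier, counted from the minimum at the reactant end of the path, by 0.4 kcal/mol, which counts as about the same. For the remaining level, going from B3LYP-D3(BJ)/def2-SVP to M06-2X/def2-TZVP//B3LYP-D3(BJ)/def2-SVP, in electronic energy in the gas phase, raises the barrier, counted from the minimum at the reactant end of the path, by 4.1 kcal/mol.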